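Start with what the drawing of `COC/[CH:8]=[CH:3]/[O:9][CH2:1]/[CH:2]=[CH:5]/C` settles, and trust nothing else yet. C8 carries a methoxymethyl group and C5 carries a methyl group. These two carbons are the ends of the chain that must join. C3 is bonded to C8 and holds the oxygen O9, and O9 links C3 to the methylene carbon C1. C2 stands between C1 and C5. Both carbon-carbon double bonds, C8-C3 and C2-C5, are drawn trans.

What has to change? One bond is made and one is lost: C8-C5 forms and O9-C1 breaks. C3-O9 rises to a double bond and C1-C2 rises to a double bond. C8-C3 drops to a single bond and C2-C5 drops to a single bond.

Where, then, is the fork, if both paths change the same bonds? It lies in the shape of the transition state, where the reacting atoms form a ring of six atoms: a boat on one path and a chair on the other. The boat path ends in `[CH2:1]=[CH:2][C@@H:5](C)[C@H:8]([CH:3]=[O:9])COC` and the chair path ends in `[CH2:1]=[CH:2][C@H:5](C)[C@H:8]([CH:3]=[O:9])COC`. The two products differ in the configuration at C5.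

What could be foreseen from the structures alone, with no number in hand? A blind forecaster reasoned that the chair would let the six atoms stagger around the bonds being made and broken. The forecaster argued that the boat would eclipse the C8-C3-O9 and C1-C2-C5 segments. The methyl and methoxymethyl groups were expected to be pushed toward each other across the boat. The forecaster thought that the trans double bonds would set both groups pseudoequatorial in the chair. The forecaster expected that the chair path would have the lower barrier. The forecaster judged that the gap would be the inherent difference between chair and boat, slightly enlarged by the contact of the two groups in the boat.

The level is ωB97M-V/def2-TZVP//B3LYP-D3(BJ)/def2-SVP in the gas phase and the energies are given in electronic energy, unless something else is named; a barrier is counted from the reactant at its lowest located minimum. The blind forecast that the chair path would have the lower barrier holds: the barrier in electronic energy above the reactant at its lowest located minimum at ωB97M-V/def2-TZVP//B3LYP-D3(BJ)/def2-SVP in the gas phase on the chair path, 35.0 kcal/mol, is lower than that on the boat path, 37.4 kcal/mol. As to the size of the gap, the blind forecast of 6.0 kcal/mol for the gap by which the chair path would lie below the other, both barriers taken in electronic energy above the reactant at its lowest located minimum at ωB97M-V/def2-TZVP//B3LYP-D3(BJ)/def2-SVP in the gas phase, came out 3.6 kcal/mol too large.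

The gap itself deserves a plain statement of its own: the barrier in electronic energy above the reactant at its lowest located minimum at ωB97M-V/def2-TZVP//B3LYP-D3(BJ)/def2-SVP in the gas phase of the boat path lies 2.4 kcal/mol above that of the chair path. The chair path is favoured over the boat path, of the paths computed.

What can be asked of the two transition states themselves? The first need is a measure of how far each bond has changed, and for that the charges are IAO charges and the bond orders are of Wiberg's kind, in the IAO basis, at B3LYP-D3(BJ)/def2-SVP. Where on the path do the two saddle points stand? The transition state is central in both paths. Set side by side, the two paths are about the same in the mean share of their change in bond order that the two forming and breaking bonds have made, the charge on C8, the charge on O9, the charge on C1, the charge on C5 and the synchronicity, all at the transition state.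

One question remains for each path: how do the breaking bond and the forming bond stand against each other? O9-C1 is further along than C8-C5 at the boat transition state, and at the chair transition state, C8-C5 is less advanced than O9-C1.

A sceptic still has to ask how the two products stand against the reactant. The reaction energy in electronic energy between the separate, relaxed molecules of the two sides at ωB97M-V/def2-TZVP//B3LYP-D3(BJ)/def2-SVP in the gas phase on the chair path, -15.2 kcal/mol, and that on the boat path, -15.7 kcal/mol, are about the same.

The last thing to ask for is the pair of barriers at the level on which the geometries were optimised. The barrier in electronic energy above the reactant at its lowest located minimum at B3LYP-D3(BJ)/def2-SVP in the gas phase on the chair path, 28.3 kcal/mol, is lower than that on the boat path, 30.8 kcal/mol.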